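Both reactions bring an alkene and the same peracid together: `C=C(C)C` or `C=C(C)C#N` meets `CC(=O)OO`. In full, for the methyl member, the step reads `C[C:3](C)=[CH2:4].C[C:2](=[O:7])[O:9][OH:6]>>C[C:3]1(C)[CH2:4][O:6]1.C[C:2]([OH:7])=[O:9]`. The peracid gives its outer oxygen O6 to the two alkene carbons. C4-O6 forms and C3-O6 forms, and a three-membered ring results. Within the peracid, O6-O9 breaks and O6-H6 breaks, while the new bond H6-O7 forms and leaves acetic acid. C4 is a methylene end in both alkenes. C3 carries one methyl group in both, and its second group is the only thing that is changed: methyl in one member, cyano in the other. The varied group thus sits directly on an atom that gains a bond.

The forecaster pictured the alkene as the partner that would push electron density into the weak peroxide bond. It reasoned that the barrier should depend on how much density the double bond has to give. Two methyl groups on C3 were expected to feed the double bond and to steady positive character building up on the alkene carbons. The cyano group was expected to pull density out of the alkene by induction and by conjugation. The forecaster expected the methyl member to have the lower barrier, with a gap that should be clear and not marginal.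

For what comes next, energies are given in electronic energy at ωB97M-V/def2-TZVP//B3LYP-D3(BJ)/def2-SVP in the gas phase, unless something else is named, and a barrier is counted from the separated molecules. As to which member comes first, the blind forecast that the methyl member would have the lower barrier holds: the barrier in electronic energy above the separated molecules at ωB97M-V/def2-TZVP//B3LYP-D3(BJ)/def2-SVP in the gas phase for the cyano member, 29.6 kcal/mol, is higher than that for the methyl member, 21.7 kcal/mol. On the size of the difference, the blind forecast of 6.0 kcal/mol for the gap by which the methyl member would lie below the other, both barriers taken in electronic energy above the separated molecules at ωB97M-V/def2-TZVP//B3LYP-D3(BJ)/def2-SVP in the gas phase, came out 1.9 kcal/mol too small, which counts as a hit. From one member to the other, the barrier in electronic energy above the separated molecules at ωB97M-V/def2-TZVP//B3LYP-D3(BJ)/def2-SVP in the gas phase of the cyano member lies 7.9 kcal/mol above that of the methyl member. The end of the step differs as well: the reaction energy in electronic energy between the separate, relaxed molecules of the two sides at ωB97M-V/def2-TZVP//B3LYP-D3(BJ)/def2-SVP in the gas phase for the cyano member, -46.2 kcal/mol, is higher than that for the methyl member, -51.0 kcal/mol.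

Now the two transition states; the bond orders are of Wiberg's kind, in the IAO basis, at B3LYP-D3(BJ)/def2-SVP. According to the calculation, the transition state is early in both members. The group stands on C3. The bonds to ask about next are those from O6 to the two alkene carbons. In the cyano case, at the transition state of the cyano member, C4-O6 is further along than C3-O6, and at the transition state of the cyano member, C4-O6 and O6-O9 are about equally far along. The proton transfer is the next item: O6-O9 is further along than O6-H6 at the transition state of the cyano member, and at the transition state of the cyano member, H6-O7 and O6-H6 are about equally far along. Turning to the other alkene, at the transition state of the methyl member, O6-O9 is further along than O6-H6, and C4-O6 is further along than O6-H6 at the transition state of the methyl member. Set side by side, the two members are about the same in the mean share of their change in bond order that the several forming and breaking bonds have made, the share of its change in bond order that C3-O6 has made, the share of its change in bond order that H6-O7 has made, the share of its change in bond order that O6-H6 has made and the share of its change in bond order that O6-O9 has made, all at the transition state. The evenness of the bond changes is a separate matter: the synchronicity at the transition state of the cyano member, 0.67, is smaller than that at the transition state of the methyl member, 0.74. One bond remains, that to the methylene carbon: the share of its change in bond order that C4-O6 has made at the transition state of the methyl member, 36%, is smaller than that at the transition state of the cyano member, 49%. How does the barrier go with the share of C4-O6 in this pair? In this pair the lower barrier in electronic energy above the separated molecules at ωB97M-V/def2-TZVP//B3LYP-D3(BJ)/def2-SVP in the gas phase goes with the smaller share of its change in bond order that C4-O6 has made at the transition state.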